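`CC[CH:9]=[N+:1]=[N-:7].c1cc(C[C:4]#[CH:8])co1>>CC[C@@H:9]1[N:1]=[N:7][CH:8]=[C:4]1Cc1ccoc1`

`COC(=O)[CH:9]=[N+:1]=[N-:7].c1cc(C[C:4]#[CH:8])co1>>COC(=O)[C@@H:9]1[N:1]=[N:7][CH:8]=[C:4]1Cc1ccoc1`

The two reactions drawn here belong to one class: read from left to right, each is a 1,3-dipolar cycloaddition of a diazo compound to an alkyne.

Both reactions share one alkyne and one kind of diazo partner. The alkyne is a terminal one: C8 carries a hydrogen, and C4 carries a methylene group that links it to a furan ring at a ring carbon not bonded to the oxygen. The furan ring takes part in no bond change as drawn. In the diazo compound, C9 is doubly bonded to N1 and N1 doubly bonded to N7, with a formal positive charge on N1 and a formal negative charge on N7; C9 also carries one hydrogen. In both reactions two bonds form, C9-C4 and N7-C8, and no bond breaks. C9-N1 drops to a single bond, and C4-C8 drops to a double bond. The one group that differs stands on C9. In the ethyl member it is an ethyl group, bonded through its methylene carbon; in the methoxycarbonyl member it is a methoxycarbonyl group, an ester bonded through its carbonyl carbon. C9 is itself a reacting atom, one that takes on the new bond C9-C4, and the changed group is bonded directly to it. Each product has a ring of five atoms, C9, N1, N7, C8 and C4, with a nitrogen-nitrogen double bond between N1 and N7 and a carbon-carbon double bond between C8 and C4. C9 is saturated there and holds the group of its member, and C4 holds the methylene group with the furan ring.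

For either member a barrier is the height above the separated molecules; the level B3LYP-D3(BJ)/def2-SVP and the gas phase apply to every barrier here; one set of geometries, from B3LYP-D3(BJ)/def2-SVP, serves both kinds of energy, and the harmonic frequencies come from there too; gaps of 1.0 kcal/mol or less are left uncalled; 298.15 K and 1 atm, ideal gas, are the conditions of the free energies; at the saddle point the two molecules move as one: of two molecules' translation and rotation only one molecule's is left, and the free energy counts that loss where the electronic energy does not. In electronic energy one finds a barrier of 9.2 kcal/mol for the ethyl member and of 13.4 kcal/mol for the methoxycarbonyl member: the two lie 4.2 kcal/mol apart, and the ethyl member has the lower barrier. The ethyl member comes to a barrier of 24.0 kcal/mol in free energy, the methoxycarbonyl member to one of 27.9 kcal/mol: the two lie 3.9 kcal/mol apart, and the ethyl member has the lower barrier. The change from electronic energy to free energy moves the ethyl member's barrier by +14.8 kcal/mol and the methoxycarbonyl member's by +14.5 kcal/mol; the methoxycarbonyl member's barrier less the ethyl member's makes a gap of +4.2 kcal/mol before the change and of +3.9 kcal/mol after, a move of 0.3 kcal/mol. Taking the counted pairs of the class together, 327 pairs of 313 reactions, 12.8 kcal/mol is the median size of a barrier's move and 0.6 kcal/mol that of a gap's; eight of ten gaps move by 1.1 kcal/mol or less; of the 226 pairs whose gap is called in electronic energy, the order in free energy is the same in 196, the reverse in none and too close to call in 30; this pair is among those counted. With a further pair of the class in view, carry the gap over from electronic energy to free energy unchanged and allow 1.1 kcal/mol, which covers eight cases of ten; a single barrier is another matter: its median move, 12.8 kcal/mol, is at least twice the gap's, 0.6 kcal/mol; these numbers are on the change of the kind of energy alone, not on how true the harmonic treatment is. This pair's gap moves by 0.3 kcal/mol, within the allowance of 1.1 kcal/mol; the pair's order holds: the ethyl member has the lower barrier in electronic energy and in free energy.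

How often such an estimate holds was counted on some computed cases of the class; for further cases it may hold less often.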